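The reaction `C=[C:9]1O[N:8]=[C:3](N)[N:2]1C>>C=[C:9]1O[N:8]1/[C:3](N)=[N:2]/C` starts from a molecule with a methylene group on C9, an amino group on C3 and a methyl group on N2. The bonds that change in this step: a carbon-nitrogen bond forms, a carbon-nitrogen bond breaks, a carbon-nitrogen single bond becomes a double bond and a carbon-nitrogen double bond becomes a single bond; the members of its class, steps that start from one molecule, drawn from two public data sets and recomputed here, share this pattern. Membership goes by the changing bonds and by which of them share an atom, not by what else the molecule bears; the largest member has 9 non-hydrogen atoms. The reactant is a five-membered ring of C9, the ring oxygen, N8, C3 and N2. The methylene group is joined to C9 by an exocyclic double bond, and the ring oxygen links C9 to N8. N8 bears no substituent and has a double bond to C3. N2 is joined by single bonds to C3 and to C9. The C9-N8 bond forms across the ring, and the N2-C9 bond breaks. The N2-C3 bond rises to a double bond, and the C3-N8 bond drops to a single bond. At the saddle point the reacting atoms C9, N8, C3 and N2 form a ring of four atoms. The product has a new three-membered ring of C9, the ring oxygen and N8, and N8 now bears C3 outside that ring. N2 now bears the methyl group and its double bond to C3. The geometries come from B3LYP-D3(BJ)/def2-SVP; the barriers, electronic energies in the gas phase, count from the minimum at the reactant end of the path. 81.5 kcal/mol at B3LYP/def2-SVP, 82.3 kcal/mol at B3LYP-D3(BJ)/def2-SVP: this step's barrier moves by +0.8 kcal/mol between the two. That move has a median of 0.0 kcal/mol in its class (83 steps computed alike) and runs from -0.8 kcal/mol to +0.7 kcal/mol in eight of ten: this step lies over the upper end of that span. The class's median move is small, 0.0 kcal/mol, so it is the allowance that counts; for a next step computed alike expect the barrier at B3LYP-D3(BJ)/def2-SVP within 0.8 kcal/mol of its barrier at B3LYP/def2-SVP plus the class's median: in the class itself that held for eight of ten or more of the steps. With nothing added this step's barriers at B3LYP/def2-SVP and at B3LYP-D3(BJ)/def2-SVP lie 0.8 kcal/mol apart; with the median added the sum reads 81.5 kcal/mol and misses by 0.8 kcal/mol: within the allowance; that allowance is the span's longer side from the median: a step can lie beyond the end nearer the median and within the allowance. This step is one of the 83 steps counted.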